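Bonds to track in `C[C:2](C)=[O+:6][O-:7].CC(=O)C(C)(C)[SH:3]>>CC(=O)C(C)(C)[S:3][C:2](C)(C)[O:6][OH:7]`: C2-S3 forms, O7-H3 forms, S3-H3 breaks, and C2-O6 drops to a single bond. The step drawn here, read from left to right, is an addition of the S-H bond of a single thiol molecule across a carbonyl oxide, computed in the gas phase. Partner A is `C[C:2](C)=[O+:6][O-:7]`, which bears C2, O6 and O7, and partner B is `CC(=O)C(C)(C)[SH:3]`, which bears S3 and H3.

Now the surroundings of the reacting atoms. Partner A carries two methyl groups on C2; O6 bears the formal plus charge and the terminal O7 the formal minus charge. In partner B, S3 sits on a carbon that also holds two methyl groups and an acetyl group. That acetyl carbonyl stands unchanged in the drawn product. H3 has to move from S3 to O7, and S3 ends up on C2, which then carries O6 and both methyl groups as well.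

Open points for later me: does the path pass through an intermediate, or is there just one saddle point between the two ends? How far has each bond come at that saddle point? What does the atomic motion there look like? Which frontier orbital pairing has the narrower gap? What does bending each partner cost, and how high is the barrier?

On the shape of the path, the path runs in one stage. The saddle point has C2-S3 at 2.68 Å and O7-H3 at 1.43 Å and S3-H3 at 1.51 Å at the transition state. For reference, the path starts with S3-H3 at 1.37 Å at the reactant end of the path and finishes with C2-S3 at 1.88 Å at the product end of the path and O7-H3 at 0.98 Å.

The motion comes next. The optimised saddle point has a single imaginary frequency of 596i cm-1, and of the stretching of the three forming and breaking bonds in the imaginary mode, O7-H3 makes up 65%. Its counterpart for the bond being broken: of the stretching of the three forming and breaking bonds in the imaginary mode, S3-H3 makes up 33%.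

Now the progress of the bonds. By bond order is meant the Wiberg bond order in the IAO basis, at B3LYP-D3(BJ)/def2-SVP. The saddle point carries a C2-S3 bond order of 0.24 at the transition state, an O7-H3 bond order of 0.29 and an S3-H3 bond order of 0.67. On average the three forming and breaking bonds stand at 28% of their change in bond order, and the transition state is early. Along the path O7-H3 and S3-H3 change together.

Which orbital pairing is closer? The gap from the HOMO of partner B to the LUMO of partner A at B3LYP-D3(BJ)/def2-SVP, 4.9 eV, is smaller than the gap from the HOMO of partner A to the LUMO of partner B at B3LYP-D3(BJ)/def2-SVP, 5.2 eV.

For the energies, here the level is ωB97M-V/def2-TZVP//B3LYP-D3(BJ)/def2-SVP in the gas phase, energies are told in electronic energy and a barrier is measured from the complex of the two partners, save where something else is named. What about the cost of bending each partner into shape? The electronic distortion energy of partner A at B3LYP-D3(BJ)/def2-SVP in the gas phase, 10.6 kcal/mol, is larger than that of partner B, 9.1 kcal/mol. Set against that stands an electronic interaction energy of -30.3 kcal/mol between the two distorted partners at the transition state at B3LYP-D3(BJ)/def2-SVP in the gas phase.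

How high is the barrier? The calculation gives a barrier that comes to 6.7 kcal/mol above the complex of the two partners, in electronic energy at ωB97M-V/def2-TZVP//B3LYP-D3(BJ)/def2-SVP in the gas phase.

Where does the step end? The path closes with a reaction energy of -29.1 kcal/mol between the minima at the two ends of the path, in electronic energy at ωB97M-V/def2-TZVP//B3LYP-D3(BJ)/def2-SVP in the gas phase.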